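`C/[N+:2]([CH2-:3])=[CH:9]/[C:8](C)=O.O=C[CH:5]=[CH2:6]`

Do C9-C6 and C3-C5 form in one event, or does one of them wait for the other? I start from the drawing: `C/[N+:2]([CH2-:3])=[CH:9]/[C:8](C)=O.O=C[CH:5]=[CH2:6]>>C[N:2]1[CH2:3][C@@H:5](C=O)[CH2:6][C@H:9]1[C:8](C)=O`. As drawn, from left to right, this step is a 1,3-dipolar cycloaddition of an azomethine ylide to an alkene. Partner A is `[CH2-:3]/[N+:2](C)=[CH:9]\[C:8](C)=O`, which bears N2, C3, C8 and C9, and partner B is `[CH2:6]=[CH:5]C=O`, which bears C5 and C6.

I read partner A atom by atom. N2 carries the formal positive charge and a methyl group. C3 is a methylene end with the formal negative charge. C9 bears one hydrogen and the ketone carbon C8. C8 carries a methyl group and the carbonyl oxygen. Now partner B. C6 is the methylene end of the alkene. C5 bears the aldehyde group.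

Next, the product. C9 is now bonded to C6, and C3 to C5. Those are the two new bonds, and C6-C5 and N2-C9 each drop to a single bond. The product holds a five-membered ring with one nitrogen in it. The ketone group stays on C9 and the aldehyde group stays on C5.

That leaves me three things to settle. How far have the new bonds come at the transition state? Which partner gives electrons? What does the climb cost?

I take the exo transition state. The optimised structure has C9-C6 at 2.31 Å and C3-C5 at 2.37 Å at the transition state. For scale, I set beside them C9-C6 at 1.55 Å at the product end of the path and C3-C5 at 1.56 Å.

Distances alone leave progress open, so I turn to bond orders. Bond orders are Wiberg bond orders in the IAO basis and charges are IAO charges, at B3LYP-D3(BJ)/def2-SVP. In the calculation I find a bond order of 0.33 for C9-C6 at the transition state and a bond order of 0.27 for C3-C5. C9-C6 stands at 30% of its change in bond order, and C3-C5 stands at 26% of its change in bond order. At the transition state, C9-C6 and C3-C5 are about equally far along. The two forming bonds have made 28% of their change in bond order on average at the transition state, and this is an early transition state.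

What of the bonds already there? The same structure has a bond order of 1.51 for C6-C5 at the transition state, with a bond order of 1.12 for C9-C8 and a bond order of 1.40 for C3-N2.

Back to my opening question: does one bond wait for the other? Along the path C9-C6 and C3-C5 change together, and along the path the bonds change in one stage.

Now the electrons. Which way do they go? Partner A has given up 0.19 e of charge at the transition state, and partner B has taken up 0.19 e of charge at the transition state. What do the frontier orbitals say? The gap from the HOMO of partner A to the LUMO of partner B at B3LYP-D3(BJ)/def2-SVP, 3.2 eV, is smaller than the gap from the HOMO of partner B to the LUMO of partner A at B3LYP-D3(BJ)/def2-SVP, 5.9 eV.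

Energies come last. Unless something else is named, an energy here is a free energy (harmonic, 1 M) at ωB97M-V/def2-TZVP on geometries from B3LYP-D3(BJ)/def2-SVP in the gas phase, and a barrier is counted from the complex of the two partners. How high is the climb? The calculation puts the step at an 8.0 kcal/mol barrier in free energy (harmonic, 1 M) above the complex of the two partners at ωB97M-V/def2-TZVP//B3LYP-D3(BJ)/def2-SVP in the gas phase.

What does it cost to bend each partner into shape? The electronic distortion energy of partner B at B3LYP-D3(BJ)/def2-SVP in the gas phase, 6.1 kcal/mol, is smaller than that of partner A, 10.4 kcal/mol. Against that cost stands an electronic interaction energy of -20.6 kcal/mol between the two distorted partners at the transition state at B3LYP-D3(BJ)/def2-SVP in the gas phase.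

Where does the step end? The path closes with a reaction energy of -42.3 kcal/mol in free energy (harmonic, 1 M) between the minima at the two ends of the path at ωB97M-V/def2-TZVP//B3LYP-D3(BJ)/def2-SVP in the gas phase.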